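Start with the groups on the reacting atoms of the drawing: `O=[C:9]=[CH:5]Br.C1[CH:4]=[CH:3]1>>O=[C:9]1[C@H:5](Br)[C@H:3]2C[C@@H:4]12`. As drawn, from left to right, this step is a [2+2] cycloaddition of a ketene with an alkene to a cyclobutanone. What sits on C5 in the ketene `O=[C:9]=[CH:5]Br`? A bromine and one hydrogen. Right beside it stands C9, which carries the oxygen. And in the alkene `[CH:3]1=[CH:4]C1`? Each of C3 and C4 carries one hydrogen, and a methylene carbon bridges the two. You are looking at a ring of three carbons. Which bonds change between the labelled atoms? C5-C3 forms, and C9-C4 forms as the second new bond. C5-C9 drops to a single bond, and C4-C3 drops to a single bond. What do you have in `O=C1[C@H](Br)[C@H]2C[C@@H]12`? A ketone in a four-membered ring, fused to the three-membered ring. A barrier is counted from the separated molecules; nothing was optimised in a solvent model: the gas-phase geometries are kept, and the energy in such a model is computed on them as they are; barriers are told in electronic energy, at B3LYP-D3(BJ)/def2-SVP. For this step a barrier of 10.5 kcal/mol in the gas phase stands beside one of 7.3 kcal/mol in a conductor-like polarizable continuum model of acetonitrile: a change of -3.2 kcal/mol. With 72 steps of this class counted, the shifts centre on a median of -3.5 kcal/mol, with eight of ten inside -5.8 kcal/mol to -1.8 kcal/mol; this step, itself counted, lies within that span. If a further step of this class is in question, the barrier in the gas phase less 3.5 kcal/mol serves as the estimate of the one in the conductor-like model of acetonitrile, the margin being 2.3 kcal/mol, the farthest that the span runs from its median; the margin tells how well the one medium's barrier can stand in for the other's, nothing on the continuum model's accuracy; at 2.3 kcal/mol the margin is over half of the median's 3.5 kcal/mol: the rule says which way the barrier shifts rather than how far. Carried out on this step, the rule gives 10.5 kcal/mol less 3.5 kcal/mol, that is 7.0 kcal/mol, beside 7.3 kcal/mol computed in the conductor-like model of acetonitrile, so that 0.3 kcal/mol lies between the two, inside the margin; the barrier in the gas phase, left as it is, lies 3.2 kcal/mol from the value computed in the conductor-like model of acetonitrile.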